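`c1ccc(O/[CH:3]=[CH:7]/[CH2:9][SiH3:4])cc1`

The silyl group of the reactant sits on C9, a methylene carbon next to C7, and C7 is joined by a double bond to C3, the carbon that carries the phenoxy group: `c1ccc(O/[CH:3]=[CH:7]/[CH2:9][SiH3:4])cc1>>c1ccc(O[C@@H:3]([SiH3:4])[CH:7]=[CH2:9])cc1`. The step drawn here, read from left to right, is a 1,3-silyl shift of an allylsilane. Si4-C9 breaks and Si4-C3 forms, which places the silyl group and the phenoxy group on the same carbon, C3. C9-C7 rises to a double bond and C7-C3 drops to a single bond. How long are the two silicon-carbon bonds on the way, how far has each one come, and what happens to the charge on the atoms involved?

The reactant has an Si4-C9 distance of 1.90 Å at the reactant end of the path, and the product has an Si4-C3 distance of 1.93 Å at the product end of the path. The optimised saddle point, with a single imaginary frequency of 442i cm-1, has Si4-C3 at 2.31 Å and Si4-C9 at 2.36 Å at the transition state. The charges are IAO charges and the bond orders are of Wiberg's kind, in the IAO basis, at B3LYP-D3(BJ)/def2-SVP. Which of the two silicon-carbon bonds has come further? The saddle point carries a bond order of 0.26 for Si4-C3 at the transition state and a bond order of 0.24 for Si4-C9. Si4-C3 has covered 28% of the way to its product bond order, while Si4-C9 has covered 75% of the way to its product bond order. At the transition state, Si4-C3 is less advanced than Si4-C9. What of the two carbon-carbon bonds? They stand at a bond order of 1.28 for C9-C7 at the transition state and a bond order of 1.25 for C7-C3. Where between reactant and product does this structure lie? In the calculation, the two forming and breaking bonds have made 52% of their change in bond order on average, and the transition state is central. Along the path the bonds change in one stage.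

Does the silicon keep its charge on the way? The calculation assigns 0.63 e on Si4 at the reactant end of the path and 0.73 e on Si4 at the transition state. C3 shows 0.04 e on C3 at the reactant end of the path and -0.09 e on C3 at the transition state. C9 shows -0.51 e on C9 at the reactant end of the path and -0.46 e on C9 at the transition state.

How high is the climb to this structure? The level is ωB97M-V/def2-TZVP//B3LYP-D3(BJ)/def2-SVP in the gas phase and the energies are given in free energy (low modes after Grimme, 1 atm), unless something else is named; a barrier is counted from the minimum at the reactant end of the path. The calculation gives a barrier in free energy (low modes after Grimme, 1 atm) above the minimum at the reactant end of the path at ωB97M-V/def2-TZVP//B3LYP-D3(BJ)/def2-SVP in the gas phase that comes to 51.5 kcal/mol. Does a continuum medium move the barrier? Going from the gas phase to the SMD (solvation model based on density) continuum model of acetonitrile at B3LYP-D3(BJ)/def2-SVP, in electronic energy, moves the barrier, counted from the reactant at its lowest located minimum, by 0.4 kcal/mol, which counts as about the same. Where does the step end? Its end comes with a reaction energy in free energy (low modes after Grimme, 1 atm) between the minima at the two ends of the path at ωB97M-V/def2-TZVP//B3LYP-D3(BJ)/def2-SVP in the gas phase that comes to 7.9 kcal/mol.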